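`O=[C:5]1[CH2:6][C:9](C(F)(F)F)=[C:4](c2ccccc2)[CH2:1][O:7]1>>O=[C:5]=[O:7].FC(F)(F)[C:9](=[CH2:6])[C:4](c1ccccc1)=[CH2:1]`

`COC(=O)[C:9]1=[C:4](c2ccccc2)[CH2:1][O:7][C:5](=O)[CH2:6]1>>COC(=O)[C:9]([C:4](c1ccccc1)=[CH2:1])=[CH2:6].O=[C:5]=[O:7]`

The two reactions shown share their class: either one, taken from left to right as drawn, is a retro-hetero-Diels-Alder loss of carbon dioxide from a 3,6-dihydro-2-pyranone to a diene.

The trifluoromethyl member and the methoxycarbonyl member have the same kind of ring on the left-hand side, a ring of six atoms: C5, C6, C9, C4, C1 and O7, joined in that sequence, with O7 bonded back to C5. C5 carries a carbonyl oxygen, C6 and C1 are methylene carbons, C4 carries a phenyl group, and C9 and C4 share the double bond of the ring. On the right-hand side each reaction has two molecules: carbon dioxide, which holds C5 and O7, and an open-chain diene, which holds C6, C9, C4 and C1 in a row.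

The same bonds change in both reactions. C6-C5 breaks and C1-O7 breaks, so the six-membered ring is gone. C6-C9 and C4-C1 each rise to a double bond, which gives the diene its two methylene ends. O7-C5 rises to a double bond in carbon dioxide. C9-C4 drops to a single bond.

One group differs between the members, the group on C9: a trifluoromethyl group in the trifluoromethyl member, a methoxycarbonyl group in the methoxycarbonyl member. On the left-hand side it sits directly on an atom whose bonds change, next to C6, one end of the broken bond C6-C5. On the right-hand side it sits on C9 as an inner carbon of the diene, with the methylene end C6 on one side and C4 on the other.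

Which member has the lower, that is the more negative, reaction energy is said only for differences above 1.0 kcal/mol; the four numbers rest on the structures optimised at B3LYP-D3(BJ)/def2-SVP; either member's reaction energy is a difference between the separate, relaxed molecules of the two sides: right-hand side less left-hand side; gas phase and electronic energy are common to the four reaction energies.

At M06-2X/def2-TZVP the reaction energy of the trifluoromethyl member is 0.7 kcal/mol and that of the methoxycarbonyl member 2.2 kcal/mol, so that the trifluoromethyl member lies 1.5 kcal/mol lower.

The reaction energies at ωB97M-V/def2-TZVP are 1.4 kcal/mol (the trifluoromethyl member) and 2.2 kcal/mol (the methoxycarbonyl member), 0.8 kcal/mol from each other: no lower member is named.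

Subtracting the trifluoromethyl member's reaction energy from the methoxycarbonyl member's gives the energy of a formal exchange: the methoxycarbonyl member's reaction forwards, the trifluoromethyl member's backwards.

As the level changes, the trifluoromethyl member's reaction energy shifts by +0.7 kcal/mol, the methoxycarbonyl member's by 0.0 kcal/mol; the difference reads +1.5 kcal/mol at M06-2X/def2-TZVP and +0.8 kcal/mol at ωB97M-V/def2-TZVP and so changes by 0.7 kcal/mol.

In this class, where 387 pairs of 306 reactions are counted, 0.3 kcal/mol is the median size of a difference's change, 0.3 kcal/mol that of a reaction energy's shift; in eight pairs out of ten the change is 0.6 kcal/mol or less; of 272 pairs with a lower member at M06-2X/def2-TZVP, that member is still the lower at ωB97M-V/def2-TZVP in 255, the other one in none, and the call is too close in 17; this pair is part of that count.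

Given a further pair from this class, estimate the difference at ωB97M-V/def2-TZVP by the one at M06-2X/def2-TZVP; eight times out of ten the two lie within 0.6 kcal/mol; the ranking is kept in 255 of 272 ranked pairs; in this class one reaction energy alone shifts no more than a difference changes: 0.3 kcal/mol against 0.3 kcal/mol in the median; the accuracy of either level is not what these counts test.

Carried over unchanged, this pair's difference would be off by 0.7 kcal/mol, outside the 0.6 kcal/mol allowed; and a ranking is possible at M06-2X/def2-TZVP (the trifluoromethyl member lower) but not at ωB97M-V/def2-TZVP.

How often such an estimate holds was counted on some computed cases of the class; for further cases it may hold less often.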